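How much does the barrier of this step depend on the level of theory?

Let us begin with the ring of six reacting atoms at the saddle point of `[H]/[N:2]=[C:9](\N)[C:4](C)=[C:8](C)C.[H][H]>>C[C:4]([CH:8](C)C)=[C:9](N)[NH2:2]`: Ha, Hb, N2, C9, C4 and C8. Go round it slowly and read the drawn structures. On the left stand two molecules, and the two hydrogens are bonded to each other; on the right stands one molecule, and each hydrogen has a new partner. Ha-Hb breaks. C8-Ha forms at one end of the chain of heavy atoms, and N2-Hb forms at the other end. Between those ends the drawing changes too: C9-N2 drops to a single bond, C9-C4 rises to a double bond, and C8-C4 drops to a single bond.

Now to your question. The saddle point and the minima on both sides were optimised at B3LYP-D3(BJ)/def2-SVP, and that level is the geometry's own. B3LYP/def2-SVP and M06-2X/def2-TZVP are single points on those geometries. Two questions are open, then. What does each of these two levels do to the barrier? And how high does the barrier stand at each?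

Before any number, one convention: energies are given in electronic energy at B3LYP-D3(BJ)/def2-SVP in the gas phase, unless something else is named, and a barrier is counted from the separated molecules.

Take the shifts before the barriers. Begin with the dispersion term. At B3LYP-D3(BJ)/def2-SVP, in electronic energy, the D3(BJ) dispersion term lowers the barrier, counted from the separated molecules, by 3.8 kcal/mol. The next name brings another functional and another basis set. Set against B3LYP-D3(BJ)/def2-SVP, M06-2X/def2-TZVP//B3LYP-D3(BJ)/def2-SVP raises the barrier, counted from the separated molecules, by 7.2 kcal/mol, both in electronic energy in the gas phase.

Last, the barriers themselves, the geometry's own level at the head: on the geometries optimised at B3LYP-D3(BJ)/def2-SVP, the saddle point's and those of the minima on both sides, the barrier in electronic energy above the separated molecules in the gas phase comes to 28.3 kcal/mol at B3LYP-D3(BJ)/def2-SVP, 32.1 kcal/mol at B3LYP/def2-SVP and 35.5 kcal/mol at M06-2X/def2-TZVP.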